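Look at the two partners as drawn. The dipole `C/[N+:9]([CH2-:1])=[CH:2]\[C:5](C)=O` has an acetyl group on C2, a methyl group on N9 and only hydrogens on C1. The alkene `COC(=O)O[CH:4]=[CH2:3]` carries the methoxycarbonyloxy group on C4, and C3 is a bare methylene end. The product is a five-membered ring holding one nitrogen.

There are two ways to join the partners. One is `C/[N+:9]([CH2-:1])=[CH:2]\[C:5](C)=O.COC(=O)O[CH:4]=[CH2:3]>>COC(=O)O[C@H:4]1[CH2:1][N:9](C)[C@H:2]([C:5](C)=O)[CH2:3]1`. Here C2-C3 and C1-C4 form, and the two substituted carbons, C2 and C4, end up apart in the ring. The other is `C/[N+:9]([CH2-:1])=[CH:2]\[C:5](C)=O.COC(=O)O[CH:4]=[CH2:3]>>COC(=O)O[C@@H:4]1[C@H:2]([C:5](C)=O)[N:9](C)[CH2:1][CH2:3]1`. Here C2-C4 and C1-C3 form, and the substituted carbons end up bonded to each other. In both, C3-C4 and C2-N9 drop to single bonds. Each way of joining comes in two shapes, named for the methoxycarbonyloxy group: exo if it points away from the side of the dipole's middle atom, endo if it points to that side. The four paths are then exo substituted carbons apart, endo substituted carbons bonded, exo substituted carbons bonded and endo substituted carbons apart.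

The forecaster reasoned that the acetyl group would drain charge from C2 and make it the accepting end of the dipole, which is probably mistaken, as that group stabilises negative charge on C2 and leaves C1 the likelier accepting end. It reasoned that the oxygen on C4 would make C3 the nucleophilic end of the alkene. The forecaster expected that C3 would pair with C2 and C1 with C4, and that both bonded paths would lie higher. It argued that bonding C2 to C4 would mismatch that supposed preference and put the acetyl and carbonate groups on adjacent carbons. It thought that exo would sit slightly below endo in each pair, with the endo penalty expected to be larger on the bonded paths. The forecaster expected that the barriers would run exo apart, endo apart, exo bonded and endo bonded, from the lowest up.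

From here on, energies are given in electronic energy at ωB97M-V/def2-TZVP//B3LYP-D3(BJ)/def2-SVP in the gas phase and a barrier is counted from the separated molecules, unless something else is named. On the barriers: the blind forecast that the barriers would rise in the order the exo substituted carbons apart path, the endo substituted carbons apart path, the exo substituted carbons bonded path and the endo substituted carbons bonded path does not hold: in rising order of the barrier in electronic energy above the separated molecules at ωB97M-V/def2-TZVP//B3LYP-D3(BJ)/def2-SVP in the gas phase: the endo substituted carbons bonded path, 1.0 kcal/mol; the endo substituted carbons apart path, 3.5 kcal/mol, and the exo substituted carbons apart path, 3.7 kcal/mol, and the exo substituted carbons bonded path, 3.9 kcal/mol, about the same.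

To follow the two forming bonds at the transition states, note that by bond order is meant the Wiberg bond order in the IAO basis, by charge the IAO charge, at B3LYP-D3(BJ)/def2-SVP. The transition state is early in all four paths. Start with the pairing that keeps the substituted carbons apart, in the exo shape: C2-C3 has made 28% of its change in bond order at the transition state of the exo substituted carbons apart path, and C1-C4 has made 34% of its change in bond order. Switching both pairing and shape, C2-C4 has made 24% of its change in bond order at the transition state of the endo substituted carbons bonded path, and C1-C3 has made 40% of its change in bond order. The exo shape with that same pairing has its own figures: C2-C4 has made 25% of its change in bond order at the transition state of the exo substituted carbons bonded path, and C1-C3 has made 34% of its change in bond order. Back on the pairing C2-C3 and C1-C4, now in the endo shape, C2-C3 has made 26% of its change in bond order at the transition state of the endo substituted carbons apart path, and C1-C4 has made 34% of its change in bond order.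

Now set the two endo paths side by side. The endo substituted carbons bonded path is favoured over the endo substituted carbons apart path, of the paths computed. In numbers, the barrier in electronic energy above the separated molecules at ωB97M-V/def2-TZVP//B3LYP-D3(BJ)/def2-SVP in the gas phase of the endo substituted carbons apart path lies 2.5 kcal/mol above that of the endo substituted carbons bonded path. With the pairing and the shape both changed, the barrier in electronic energy above the separated molecules at ωB97M-V/def2-TZVP//B3LYP-D3(BJ)/def2-SVP in the gas phase of the endo substituted carbons bonded path lies 2.7 kcal/mol below that of the exo substituted carbons apart path. With the shape changed and the pairing kept, the barrier in electronic energy above the separated molecules at ωB97M-V/def2-TZVP//B3LYP-D3(BJ)/def2-SVP in the gas phase of the exo substituted carbons bonded path lies 2.9 kcal/mol above that of the endo substituted carbons bonded path.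

The products come next, starting with a reaction energy of -61.9 kcal/mol in electronic energy between the separate, relaxed molecules of the two sides at ωB97M-V/def2-TZVP//B3LYP-D3(BJ)/def2-SVP in the gas phase on the exo substituted carbons apart path. Beside it stands a reaction energy of -61.5 kcal/mol in electronic energy between the separate, relaxed molecules of the two sides at ωB97M-V/def2-TZVP//B3LYP-D3(BJ)/def2-SVP in the gas phase on the endo substituted carbons bonded path. Then comes a reaction energy of -62.4 kcal/mol in electronic energy between the separate, relaxed molecules of the two sides at ωB97M-V/def2-TZVP//B3LYP-D3(BJ)/def2-SVP in the gas phase on the exo substituted carbons bonded path, and with it a reaction energy of -62.6 kcal/mol in electronic energy between the separate, relaxed molecules of the two sides at ωB97M-V/def2-TZVP//B3LYP-D3(BJ)/def2-SVP in the gas phase on the endo substituted carbons apart path.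

One more set of barriers comes from the method used for the structures themselves. That set holds a barrier on the exo substituted carbons apart path of 0.3 kcal/mol in electronic energy above the separated molecules at B3LYP-D3(BJ)/def2-SVP in the gas phase and a barrier on the endo substituted carbons bonded path of -4.7 kcal/mol in electronic energy above the separated molecules at B3LYP-D3(BJ)/def2-SVP in the gas phase. It also holds a barrier on the exo substituted carbons bonded path of -1.0 kcal/mol in electronic energy above the separated molecules at B3LYP-D3(BJ)/def2-SVP in the gas phase and a barrier on the endo substituted carbons apart path of -0.1 kcal/mol in electronic energy above the separated molecules at B3LYP-D3(BJ)/def2-SVP in the gas phase.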